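In the reaction as drawn, `C[C:1](/[CH:7]=[N:2]/c1ccoc1)=[N+:6]=[N-:3]>>C[c:1]1[cH:7][n:2](-c2ccoc2)[n:3][n:6]1`, a methyl group sits on C1, a single hydrogen on C7, and a furan ring on N2, attached through a ring carbon that has no bond to the furan oxygen. As drawn, from left to right, this step is a ring closure of an alpha-diazoimine to a 1,2,3-triazole. In the reactant, C1 carries the diazo unit, with N6 bonded to C1 and N3 at the open end; N6 bears the formal positive charge and N3 the formal negative one. C1 is joined to C7 by a single bond, and C7 is joined to N2 by the double bond of the imine. N2 and N3 have no bond between them in the reactant. In the step, the new bond N2-N3 forms, N2-C7 and C1-N6 drop to single bonds, and C7-C1 rises to a double bond. The product has a new five-membered ring of C1, C7, N2, N3 and N6 and carries no formal charges; N2 now bears the furan ring, C7 and N3 as its three neighbours. Both barriers count from the minimum at the reactant end of the path, at B3LYP-D3(BJ)/def2-SVP in the gas phase, with geometries and harmonic frequencies of that level; in this class one molecule passes through the saddle point. The energy that vibrations keep at absolute zero, the zero-point energy, differs between starting point and saddle point: that difference is added to the electronic barrier. -0.2 kcal/mol: that is the correction of this step, whose barrier is 7.2 kcal/mol in electronic energy and 7.0 kcal/mol with zero-point energy. The corrections of 39 counted steps of the class have a median of -0.2 kcal/mol; four fifths lie from -0.3 kcal/mol to -0.1 kcal/mol; the step told here lies inside that range. Take 0.2 kcal/mol off a further step's electronic barrier to estimate its barrier with zero-point energy; of the class's counted steps at least four in five lay within the margin, 0.1 kcal/mol. 7.2 kcal/mol less 0.2 kcal/mol leaves 7.0 kcal/mol; computed: 7.0 kcal/mol; the gap, 0.0 kcal/mol, lies inside the margin.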